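`C[C:3](=[S:6])[O:9][c:4]1ccc(-c2ccc(Br)cc2)cc1>>C[C:3]([S:6][c:4]1ccc(-c2ccc(Br)cc2)cc1)=[O:9]`

`C[C:3](=[S:6])[O:9][c:4]1ccc(C2CC2)cc1>>C[C:3]([S:6][c:4]1ccc(C2CC2)cc1)=[O:9]`

Each of the two reactions drawn here, read from left to right, is a 1,3 shift of an aryl group from oxygen to sulfur in O-aryl thiono compounds.

The single change between the two structures is one group on the aromatic ring: a 4-bromophenyl group in the 4-bromophenyl member and a cyclopropyl group in the cyclopropyl member. Each reactant is an aryl ester of thioacetic acid with the aryl group on oxygen: C3 carries a methyl group and a doubly bonded sulfur, S6, and O9 links C3 to the ring carbon C4. In both reactions the new bond C4-S6 forms and C4-O9 breaks. O9-C3 rises to a double bond, and C3-S6 drops to a single bond. The changed group stands on the ring carbon para to C4. This places it further off from the reacting atoms: it is on no atom that gains or loses a bond and on no neighbour of one. In the 4-bromophenyl member the group is a second benzene ring, joined by a single carbon-carbon bond and carrying bromine para to that bond. In the cyclopropyl member the group is a saturated ring of three carbon atoms, attached through one of them. Each product is the isomeric aryl ester of thioacetic acid with the aryl group on sulfur: C3 carries the methyl group and a doubly bonded oxygen, O9, and S6 links C3 to C4.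

Every barrier below is an electronic energy at B3LYP-D3(BJ)/def2-SVP; both media use one set of geometries, optimised in the gas phase; for either member a barrier is the height above the reactant at its lowest located minimum; no lower barrier is named where the two lie within 1.0 kcal/mol. In the gas phase the calculation gives 41.5 kcal/mol for the 4-bromophenyl member and 42.7 kcal/mol for the cyclopropyl member; the 4-bromophenyl member's is the lower by 1.2 kcal/mol. The 4-bromophenyl member's barrier stands at 41.6 kcal/mol and the cyclopropyl member's at 42.9 kcal/mol in a conductor-like polarizable continuum model of acetonitrile: the two lie 1.3 kcal/mol apart, and the 4-bromophenyl member has the lower barrier. The barriers move by +0.1 kcal/mol for the 4-bromophenyl member and by +0.2 kcal/mol for the cyclopropyl member between the gas phase and the conductor-like model of acetonitrile: the gap (the cyclopropyl member's barrier less the 4-bromophenyl member's) goes from +1.2 kcal/mol to +1.3 kcal/mol and so moves by 0.1 kcal/mol. For the 43 pairs counted in this class, which 48 reactions make up, the sizes of the moves have these medians: 0.3 kcal/mol for a barrier, 0.1 kcal/mol for a gap; for eight of ten gaps the move is 0.4 kcal/mol or less; among the 13 pairs with a called gap in the gas phase the order is the same in the conductor-like model of acetonitrile for 13, the other way round for none and too close to call for none; the count takes in this pair too. For a further pair of this class, take the gap in the gas phase as the estimate of the gap in the conductor-like model of acetonitrile, usually to within 0.4 kcal/mol; a barrier by itself moves by 0.3 kcal/mol in the median, at least twice as far as a gap (0.1 kcal/mol); what is counted is what the change of medium does to a pair's gap, not the error of the continuum model. With 0.1 kcal/mol, the move of this pair's gap lies within the allowance of 0.4 kcal/mol; and the order stands: the lower barrier is the 4-bromophenyl member's in the gas phase and in the conductor-like model of acetonitrile.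

How often such an estimate holds was counted on some computed cases of the class; for further cases it may hold less often.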